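Start with what sits where on the reactant, `C[Si](C)(C)O[CH2:2]/[CH:4]=[CH:3]\[CH:7]=[CH2:1]`. C2 is the saturated carbon of the chain. It carries the oxygen of the trimethylsilyl ether and two hydrogens, and one of those hydrogens, H2, is the atom that moves. Next to C2 stands C4, one end of a cis double bond to C3. C3 is joined to C7, and C7 is doubly bonded to the methylene end, C1. Every other position on the chain holds plain hydrogen, and the silyl ether oxygen is the one real substituent a chemist has to think about.

The step carries H2 from one end of this chain to the other: H2-C2 breaks and H2-C1 forms. C2-C4 rises to a double bond and C3-C7 rises to a double bond. C4-C3 drops to a single bond and C7-C1 drops to a single bond. C1 ends up as a methyl group, and C2 ends up as an alkene carbon bearing the oxygen.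

Both rival paths change exactly these bonds, and the difference lies in the product. The EZ-alkenes path leads to `[CH3:1]/[CH:7]=[CH:3]\[CH:4]=[CH:2]\O[Si](C)(C)C`, where the oxygen and C3 stand trans across C2-C4. The ZZ-alkenes path leads to `[CH3:1]/[CH:7]=[CH:3]\[CH:4]=[CH:2]/O[Si](C)(C)C`, where they stand cis across that bond. In both products C4 and C1 stand cis across C3-C7.

The forecaster reasoned that the oxygen on C2 would point either outward, away from the ring of moving atoms, or inward, across it. Outward should give the trans double bond, and inward should give the cis one. The forecaster argued that the inward position would press the silyl group against the forming methyl at C1 and, mistakenly, against the hydrogen on C7, which points outward on the far side of the ring. Such compression should be costly in a tight ring of moving atoms. The outward position would carry no such penalty, and it should also let the oxygen lone pairs sit in conjugation with the developing double bond. The forecaster judged that the inward penalty should be real but limited because the contacts would be with hydrogens. The forecaster expected that the EZ-alkenes path would have the lower barrier. The forecaster guessed a figure for the gap between the two barriers.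

Energies are given in electronic energy at ωB97M-V/def2-TZVP//B3LYP-D3(BJ)/def2-SVP in the gas phase, unless something else is named, and a barrier is counted from the reactant at its lowest located minimum. The blind forecast that the EZ-alkenes path would have the lower barrier holds: the barrier in electronic energy above the reactant at its lowest located minimum at ωB97M-V/def2-TZVP//B3LYP-D3(BJ)/def2-SVP in the gas phase on the ZZ-alkenes path, 36.8 kcal/mol, is higher than that on the EZ-alkenes path, 33.1 kcal/mol. As for the size of the split, the blind forecast of 3.0 kcal/mol for the gap by which the EZ-alkenes path would lie below the other, both barriers taken in electronic energy above the reactant at its lowest located minimum at ωB97M-V/def2-TZVP//B3LYP-D3(BJ)/def2-SVP in the gas phase, came out 0.7 kcal/mol too small, which counts as a hit. The barrier in electronic energy above the reactant at its lowest located minimum at ωB97M-V/def2-TZVP//B3LYP-D3(BJ)/def2-SVP in the gas phase of the EZ-alkenes path lies 3.7 kcal/mol below that of the ZZ-alkenes path, and the EZ-alkenes path is favoured over the ZZ-alkenes path, of the paths computed.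

The two products come next: the reaction energy in electronic energy between the separate, relaxed molecules of the two sides at ωB97M-V/def2-TZVP//B3LYP-D3(BJ)/def2-SVP in the gas phase on the ZZ-alkenes path, -7.5 kcal/mol, and that on the EZ-alkenes path, -7.2 kcal/mol, are about the same.

Now the transition states themselves, and the two bonds to H2. The bond orders are of Wiberg's kind, in the IAO basis and the charges are IAO charges, at B3LYP-D3(BJ)/def2-SVP. The transition state is central in both paths. As for the transfer of H2, H2-C2 and H2-C1 are about equally far along at the EZ-alkenes transition state, and H2-C2 and H2-C1 are about equally far along at the ZZ-alkenes transition state. The two paths are about the same in the share of its change in bond order that H2-C1 has made, the share of its change in bond order that H2-C2 has made, the charge on H2, the charge on C2 and the charge on C1, all at the transition state.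

The final comparison returns to the barriers. The barrier in electronic energy above the reactant at its lowest located minimum at B3LYP-D3(BJ)/def2-SVP in the gas phase on the EZ-alkenes path, 28.3 kcal/mol, is lower than that on the ZZ-alkenes path, 31.5 kcal/mol.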